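I start with the bonds to be made and broken in `CC(C)/[N:8]=[C:6](\C)[N-:3][N+:7]#[C:9]c1ccc(Br)cc1>>CC(C)[n:8]1[c:6](C)[n:3][n:7][c:9]1-c1ccc(Br)cc1`. C9-N8 forms. That is the one new bond, and no bond is drawn as breaking. N8 carries the isopropyl group, C9 the bromophenyl group and C6 the methyl group. On the left, N3 has the formal negative charge and N7 the formal positive charge. C6-N8 is drawn double there. On the right, C6-N8 drops to a single bond. N3-C6 rises to a double bond. C9-N7 is drawn triple on the left and drops to a double bond. On the right the chain has closed: C9, N8, C6, N3 and N7 make a five-membered ring. The step drawn here, read from left to right, is a ring closure of an N-imidoyl nitrile imine to a 4H-1,2,4-triazole.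

Now I fix the geometries. The saddle point and the minima on both sides are optimised at B3LYP-D3(BJ)/def2-SVP. Every other level is a single point on those geometries. Two questions stay open. How high is the barrier at each level? How far does each level stand from the geometry's own?

The setting, unless another is named: electronic energy, B3LYP-D3(BJ)/def2-SVP, the gas phase, with a barrier measured from the reactant at its lowest located minimum. I begin there, with a barrier of 4.2 kcal/mol above the reactant at its lowest located minimum, in electronic energy at B3LYP-D3(BJ)/def2-SVP in the gas phase. The same name on another basis set brings a barrier of 3.0 kcal/mol above the reactant at its lowest located minimum, in electronic energy at B3LYP-D3(BJ)/6-31G(d)//B3LYP-D3(BJ)/def2-SVP in the gas phase. I turn to the next name and find a barrier of 5.1 kcal/mol above the reactant at its lowest located minimum, in electronic energy at M06-2X/6-31G(d)//B3LYP-D3(BJ)/def2-SVP in the gas phase. Two levels share the name after that. One gives a barrier of 4.6 kcal/mol above the reactant at its lowest located minimum, in electronic energy at PBE0-D3(BJ)/def2-SVP//B3LYP-D3(BJ)/def2-SVP in the gas phase. The other gives a barrier of 4.4 kcal/mol above the reactant at its lowest located minimum, in electronic energy at PBE0-D3(BJ)/def2-TZVP//B3LYP-D3(BJ)/def2-SVP in the gas phase. The remaining level gives a barrier of 3.6 kcal/mol above the reactant at its lowest located minimum, in electronic energy at ωB97M-V/def2-TZVP//B3LYP-D3(BJ)/def2-SVP in the gas phase.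

Now the reaction energies, in the same sequence of levels. I begin again with a reaction energy of -53.1 kcal/mol between the reactant and the product, each at its lowest located minimum, in electronic energy at B3LYP-D3(BJ)/def2-SVP in the gas phase. Next stands a reaction energy of -55.6 kcal/mol between the reactant and the product, each at its lowest located minimum, in electronic energy at B3LYP-D3(BJ)/6-31G(d)//B3LYP-D3(BJ)/def2-SVP in the gas phase. Then I have a reaction energy of -60.8 kcal/mol between the reactant and the product, each at its lowest located minimum, in electronic energy at M06-2X/6-31G(d)//B3LYP-D3(BJ)/def2-SVP in the gas phase. The following pair opens with a reaction energy of -58.7 kcal/mol between the reactant and the product, each at its lowest located minimum, in electronic energy at PBE0-D3(BJ)/def2-SVP//B3LYP-D3(BJ)/def2-SVP in the gas phase. Its partner is a reaction energy of -57.9 kcal/mol between the reactant and the product, each at its lowest located minimum, in electronic energy at PBE0-D3(BJ)/def2-TZVP//B3LYP-D3(BJ)/def2-SVP in the gas phase. I close this list with a reaction energy of -61.5 kcal/mol between the reactant and the product, each at its lowest located minimum, in electronic energy at ωB97M-V/def2-TZVP//B3LYP-D3(BJ)/def2-SVP in the gas phase.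

That leaves the second question, and I return to the barriers. I keep the same sequence and take each level in turn. Set against B3LYP-D3(BJ)/def2-SVP, B3LYP-D3(BJ)/6-31G(d)//B3LYP-D3(BJ)/def2-SVP lowers the barrier, counted from the reactant at its lowest located minimum, by 1.2 kcal/mol; both barriers are in electronic energy in the gas phase. I go on to the next name. Set against B3LYP-D3(BJ)/def2-SVP, M06-2X/6-31G(d)//B3LYP-D3(BJ)/def2-SVP moves the barrier, counted from the reactant at its lowest located minimum, by 0.9 kcal/mol: the two values count as about the same; both barriers are in electronic energy in the gas phase. Now the pair that shares a name. Set against B3LYP-D3(BJ)/def2-SVP, PBE0-D3(BJ)/def2-SVP//B3LYP-D3(BJ)/def2-SVP moves the barrier, counted from the reactant at its lowest located minimum, by 0.4 kcal/mol: the two values count as about the same; both barriers are in electronic energy in the gas phase. I take its partner. Set against B3LYP-D3(BJ)/def2-SVP, PBE0-D3(BJ)/def2-TZVP//B3LYP-D3(BJ)/def2-SVP moves the barrier, counted from the reactant at its lowest located minimum, by 0.2 kcal/mol: the two values count as about the same; both barriers are in electronic energy in the gas phase. One level remains. Set against B3LYP-D3(BJ)/def2-SVP, ωB97M-V/def2-TZVP//B3LYP-D3(BJ)/def2-SVP moves the barrier, counted from the reactant at its lowest located minimum, by 0.6 kcal/mol: the two values count as about the same; both barriers are in electronic energy in the gas phase.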